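Two bonds have to be made in `C1C[N+:3]([O-:5])=[CH:2]C1.CC(C)[C:9]#[C:7]C>>CC(C)[C:9]1=[C:7](C)[C@H:2]2CCC[N:3]2[O:5]1`: C2-C7 and O5-C9. Does anything have to be broken outright? Reading the drawing, nothing is cut. C2-N3 drops to a single bond, and C7-C9, a triple bond on the left, stands as a double bond on the right. On the left, N3 carries the positive formal charge and O5 the negative one; on the right, both are neutral. C7 keeps its methyl group and C9 its isopropyl group, and O5, N3, C2, C7 and C9 now make up a new ring of five atoms. As drawn, from left to right, this step is a 1,3-dipolar cycloaddition of a nitrone to an alkyne.

What exactly has been calculated? The saddle point and the minima on both sides were optimised at B3LYP-D3(BJ)/def2-SVP, and at the saddle point the reacting atoms form a ring of five atoms. Every other level here is a single point on those structures. A sceptic asks two things of any barrier: at which level was it obtained, and what do the other levels give for this step? How far apart do the values stand?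

An energy is needed now, and its convention comes with it: unless something else is named, an energy here is an electronic energy at B3LYP-D3(BJ)/def2-SVP in the gas phase and a barrier is counted from the separated molecules. For the level of the geometry itself, the calculation puts the climb at an 8.9 kcal/mol barrier above the separated molecules, in electronic energy at B3LYP-D3(BJ)/def2-SVP in the gas phase. What, then, does B3LYP/def2-SVP give? Its single point yields a 17.5 kcal/mol barrier above the separated molecules, in electronic energy at B3LYP/def2-SVP//B3LYP-D3(BJ)/def2-SVP in the gas phase. The basis set is the next thing to ask about. The second basis set in play returns a 14.2 kcal/mol barrier above the separated molecules, in electronic energy at B3LYP-D3(BJ)/def2-TZVP//B3LYP-D3(BJ)/def2-SVP in the gas phase. There remains a different functional on the original basis set. That single point brings an 8.0 kcal/mol barrier above the separated molecules, in electronic energy at PBE0-D3(BJ)/def2-SVP//B3LYP-D3(BJ)/def2-SVP in the gas phase.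

And the two ends of the step, how far apart do they lie? The level of the geometry has a reaction energy of -47.9 kcal/mol between the separate, relaxed molecules of the two sides, in electronic energy at B3LYP-D3(BJ)/def2-SVP in the gas phase. The first single point gives a reaction energy of -39.5 kcal/mol between the separate, relaxed molecules of the two sides, in electronic energy at B3LYP/def2-SVP//B3LYP-D3(BJ)/def2-SVP in the gas phase. With the second basis set, the answer is a reaction energy of -39.9 kcal/mol between the separate, relaxed molecules of the two sides, in electronic energy at B3LYP-D3(BJ)/def2-TZVP//B3LYP-D3(BJ)/def2-SVP in the gas phase. The different functional ends the series with a reaction energy of -54.8 kcal/mol between the separate, relaxed molecules of the two sides, in electronic energy at PBE0-D3(BJ)/def2-SVP//B3LYP-D3(BJ)/def2-SVP in the gas phase.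

How large is each shift in the barrier, measured from the geometry's own level? Take the levels in the same order. Set against B3LYP-D3(BJ)/def2-SVP, B3LYP/def2-SVP//B3LYP-D3(BJ)/def2-SVP raises the barrier, counted from the separated molecules, by 8.6 kcal/mol; both barriers are in electronic energy in the gas phase. What of the second basis set? Set against B3LYP-D3(BJ)/def2-SVP, B3LYP-D3(BJ)/def2-TZVP//B3LYP-D3(BJ)/def2-SVP raises the barrier, counted from the separated molecules, by 5.3 kcal/mol; both barriers are in electronic energy in the gas phase. And the different functional? Set against B3LYP-D3(BJ)/def2-SVP, PBE0-D3(BJ)/def2-SVP//B3LYP-D3(BJ)/def2-SVP moves the barrier, counted from the separated molecules, by 0.9 kcal/mol: the two values count as about the same; both barriers are in electronic energy in the gas phase.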